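Notes to self on the methyl shift in `Cn1ccc(N)c1`, giving `C[C@H]1C=C(N)C=N1`.

On seeing the structures, the forecaster thought of the ring's cyclic stabilisation in the reactant and expected the product, with a tetrahedral ring carbon, to have given it up. It reasoned that the step should therefore cost a lot of energy. The forecaster argued that a saturated carbon shifting to the neighbouring ring atom would have no cheap allowed option, and that the methyl carbon would have to sit in a bridged, three-centre arrangement bound partly to both ring atoms. That arrangement was expected to be costly. The forecaster mistakenly thought the amino group would push electron density toward the accepting carbon (the group donates mainly to the other ring carbon next to the ring nitrogen), and it expected this supposed push to take something off the barrier while leaving it a high-energy process. Since it expected the product to lie above the reactant, the forecaster concluded that the transition state should be late. It expected the new carbon-carbon bond to be well developed there, and it expected the breaking bond to nitrogen to be stretched to a slightly longer distance than the new one.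

Now what the drawings themselves say. The labelled reaction is `N[c:4]1[cH:6][cH:2][n:7]([CH3:8])[cH:9]1>>N[C:4]1=[CH:6][C@H:2]([CH3:8])[N:7]=[CH:9]1`. The methyl carbon C8 is bonded to N7 in the reactant and to C2 in the product. So C8-C2 forms and C8-N7 breaks. N7 and C2 are ring neighbours, so C8, N7 and C2 make a ring of three atoms at the saddle point. In the drawn product the ring has two double bonds, one at N7-C9 and one at C6-C4, and C2 carries the methyl group and one hydrogen.

The data set of Grambow, Pattanaik and Green reports no path followed down from this saddle point; it checked that the motion of the imaginary mode fits the bonds that change. The saddle point and the energies at B97-D3/def2-mSVP are the set's: electronic energies in the gas phase, each side as the set optimised it. Ours, at B3LYP-D3(BJ)/def2-SVP on the set's geometries, are the bond orders (Wiberg, IAO basis), the IAO charges and any energy named at that level.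

Geometry of the three-membered arrangement comes next in these notes. The bond to nitrogen is C8-N7 measuring 1.45 Å in the reactant, and the new bond is C8-C2 measuring 1.54 Å in the product. The saddle point shows lengths of 2.06 Å for C8-C2 and 1.97 Å for C8-N7 at the transition state. The guess that the breaking bond would be slightly longer than the new one does not hold. The calculation gives a bond order of 0.38 for C8-C2 and a bond order of 0.45 for C8-N7. On how far each has come: C8-C2 has made 39% of its change in bond order, and C8-N7 has made 55% of its change in bond order. On the two side by side: C8-N7 is further along than C8-C2 at the transition state. On the average: the two forming and breaking bonds have made 47% of their change in bond order on average at the transition state. The calculation also gives a synchronicity of 0.82 at the transition state.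

The ring bonds at the saddle point are worth writing down too. The calculation gives a bond order of 1.41 for N7-C9 at the transition state and a bond order of 1.43 for C2-C6. The other pair shows a bond order of 1.33 for C6-C4 and a bond order of 1.33 for C4-C9.

Charges on nitrogen: the calculation gives N7 with a charge of -0.06 e in the reactant and N7 with a charge of -0.24 e at the transition state.

Then the energies. The calculation gives a barrier above the reactant that comes to 51.1 kcal/mol. For the whole step it gives a 4.5 kcal/mol reaction energy. The way back has a reverse barrier of 46.6 kcal/mol above the product. A second value to keep beside these is a barrier above the reactant at B3LYP-D3(BJ)/def2-SVP//B97-D3/def2-mSVP that comes to 58.7 kcal/mol.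

Verdicts, item by item. On the new bond: the blind forecast of 2.05 Å for C8-C2 at the transition state came out 0.01 Å too short, which counts as a hit. On the breaking bond: the forecast of 2.08 Å for C8-N7 came out 0.11 Å too long, which counts as a hit. On the position of the saddle point: the blind forecast that the transition state would be late does not hold: the transition state is central. On the height: the blind forecast of 62.0 kcal/mol for the barrier came out 10.9 kcal/mol too high.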